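How does this ylide add across the ring alkene, and how high is the climb on the way?

Let us take it slowly and read the drawing before any number appears: `[CH:5]#[N+:6][CH2-:3].COC[C:4]1=[CH:7]CCCC1>>COC[C@:4]12CCCC[C@H:7]1[CH2:3][N:6]=[CH:5]2`.

Start on the left. C5 carries one hydrogen and is triply bonded to N6, which bears the formal positive charge. N6 is also bonded to C3, a methylene end with the formal negative charge. So the ylide offers two carbon ends, C5 and C3, with N6 between them.

Now the alkene. Its double bond joins C4 and C7. C4 carries the methoxymethyl group, attached through that group's methylene carbon, with the oxygen on that carbon and a methyl group on the oxygen. C4 also carries a ring carbon, and C7 carries one hydrogen and a ring carbon. The ring of this alkene has six carbons.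

Now compare the right side. C5 has become bonded to C4, and C3 to C7. So two bonds form, C5-C4 and C3-C7, while C4-C7 drops to a single bond and C5-N6 drops from a triple to a double bond. C4 ends up with four carbon neighbours, while C7 keeps its hydrogen and C5 keeps its own. A new ring of five atoms appears. The atoms of the new ring are C4, C7, C3, N6 and C5, and the old ring shares C4 and C7 with it.

The step drawn here, read from left to right, is a 1,3-dipolar cycloaddition of a nitrile ylide to an alkene.

Now to the path itself, and two conventions for its numbers. Unless something else is named, an energy here is an electronic energy at B3LYP-D3(BJ)/def2-SVP in the gas phase and a barrier is counted from the complex of the two partners. Bond orders are Wiberg bond orders in the IAO basis.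

Keep your eye on two pairs of atoms, C5 with C4 and C3 with C7. Once 1% of the stretch of the path in which the bonds change lies behind, the electronic energy at B3LYP-D3(BJ)/def2-SVP in the gas phase has come to 7.6 kcal/mol above the complex of the two partners; C5-C4 measures 2.69 Å (bond order 0.05), C3-C7 measures 2.78 Å (0.05).

Where along this stretch does the transition state lie? The transition state comes at 34% of the stretch of the path in which the bonds change.

How high is that saddle point? The calculation finds a barrier that comes to 13.9 kcal/mol in electronic energy above the complex of the two partners at B3LYP-D3(BJ)/def2-SVP in the gas phase. Beside it stands a barrier that comes to 15.8 kcal/mol in electronic energy above the complex of the two partners at ωB97M-V/def2-TZVP//B3LYP-D3(BJ)/def2-SVP in the gas phase.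

How far have the forming bonds come at the transition state? Early or late is judged here by the bond orders: on average the two forming bonds have come 27% of their way at the transition state (early under 40%, late over 60%), which makes it early; the place on the way, in per cent of the stretch, is a second measure. Along the path the bonds change in one stage.

Now look at C5-C4 and C3-C7 once more. Once 48% of the stretch of the path in which the bonds change lies behind, the electronic energy at B3LYP-D3(BJ)/def2-SVP in the gas phase has come to 10.5 kcal/mol above the complex of the two partners; C5-C4 measures 2.19 Å (bond order 0.45), C3-C7 measures 2.30 Å (0.48). From the point at 48% of that stretch the energy has 69.6 kcal/mol yet to fall to the minimum at the product end of the path. The calculation gives a -59.1 kcal/mol reaction energy in electronic energy between the minima at the two ends of the path at B3LYP-D3(BJ)/def2-SVP in the gas phase. This step's reaction energy is better taken from ωB97M-V/def2-TZVP, which on the same geometries gives -66.7 kcal/mol.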